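Which bonds have to be made and which broken in `C[N-:4][N+:5]#[C:3]C(F)(F)F.C1CC1[CH:6]=[CH2:2]>>C[N:4]1[N:5]=[C:3](C(F)(F)F)[C@@H:6](C2CC2)[CH2:2]1`?

As drawn, from left to right, this step is a 1,3-dipolar cycloaddition of a nitrile imine to an alkene.

Two bonds form, C3-C6 and N4-C2. None breaks: every pair of atoms bonded in the reactants is still bonded in the product. C6-C2 drops to a single bond. C3-N5, drawn as a triple bond on the left, is drawn as a double bond on the right.

What does each molecule bring to these bonds? The first, `C[N-:4][N+:5]#[C:3]C(F)(F)F`, is built on a chain of three atoms, N4, N5 and C3. N4 carries a methyl group and the formal negative charge. N5, in the middle of the chain, carries the formal positive charge and bears no substituent. C3 is bonded to N5 and to a trifluoromethyl group.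

The second, `[CH2:2]=[CH:6]C1CC1`, is a cyclopropane ring bearing a vinyl group. C6 is the alkene carbon bonded to that ring, and it bears one hydrogen. C2 is the methylene end of the alkene.

Which end of one molecule is joined to which end of the other? The carbon end of the chain, C3, is joined to the ring-bearing alkene carbon, C6. The nitrogen end, N4, is joined to the methylene end, C2.

What is new in the product? The molecule `C[N:4]1[CH2:2][C@H:6](C2CC2)[C:3](C(F)(F)F)=[N:5]1` has a five-membered ring of N4, N5, C3, C6 and C2, and it carries no formal charges. C6 is now a stereocentre, drawn as one configuration, with the cyclopropyl group and one hydrogen on it.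

Both barriers are electronic energies in the gas phase, counted from the separated molecules, on geometries from B3LYP-D3(BJ)/def2-SVP. From B3LYP/def2-SVP to B3LYP-D3(BJ)/def2-SVP this step's barrier goes from 10.0 kcal/mol to 2.6 kcal/mol: by -7.4 kcal/mol. Among the 173 steps of its class computed alike the median move is -6.6 kcal/mol; between -7.9 kcal/mol and -5.7 kcal/mol lie eight of ten: this step lies inside that span. Add the class's median to a barrier at B3LYP/def2-SVP: in eight of ten or more of these steps the sum lay within 1.3 kcal/mol of the barrier at B3LYP-D3(BJ)/def2-SVP; on a next step of the class allow for as much. This step's own sum, 3.4 kcal/mol, misses its barrier at B3LYP-D3(BJ)/def2-SVP by 0.8 kcal/mol: within the allowance; without the median added the miss is 7.4 kcal/mol; this step is itself among the 173 steps counted.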